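`[F:2][C:7][F:4].CC[C:8]#[C:1]c1cccc([N+](=O)[O-])c1`

C7 carries the two fluorine atoms F2 and F4. C1 and C8 are joined by a triple bond. C1 bears an aryl ring with a nitro group in the meta position, and C8 bears an ethyl group. The whole reaction is written `[F:2][C:7][F:4].CC[C:8]#[C:1]c1cccc([N+](=O)[O-])c1>>CC[C:8]1=[C:1](c2cccc([N+](=O)[O-])c2)[C@:7]1([F:2])[F:4]`. As drawn, from left to right, this step is an addition of a singlet carbene to an alkyne (a cyclopropene forms). Partner A is `[F:2][C:7][F:4]`, which bears F2, F4 and C7, and partner B is `CC[C:8]#[C:1]c1cccc([N+](=O)[O-])c1`, which bears C1 and C8. Two bonds form, C7-C8 and C7-C1, and none is drawn as breaking. C8-C1 is drawn triple on the left and double on the right, and the product holds a three-membered ring.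

The forecaster judged partner A to be an electrophile tamed by the lone pairs on its fluorine atoms. An alkyne was expected to be a poorer partner than an alkene, and the nitro group should drain electron density from the triple bond. The ethyl group on C8 should help only slightly. The forecaster concluded that these effects would push the barrier up overall. The forecaster pictured the empty orbital on C7 leaning toward one alkyne carbon. Bonding to C8 was expected to leave the developing positive charge on C1, where the aryl ring could still delocalize it. C7-C8 should therefore be the shorter and more advanced bond, with C7-C1 trailing.

The optimised transition state has C7-C8 at 2.49 Å and C7-C1 at 2.02 Å at the transition state. The forecast of 2.15 Å for C7-C8 is 0.34 Å shorter than the calculated value. For the second forming bond, the forecast of 2.55 Å for C7-C1 is 0.53 Å longer than the calculated value.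

How far has each bond come at this point? Here the charges are IAO charges and the bond orders are of Wiberg's kind, in the IAO basis, at B3LYP-D3(BJ)/def2-SVP. C7-C8 has made 27% of its change in bond order at the transition state, and C7-C1 has made 36% of its change in bond order. On the relative progress of the two forming bonds, the blind forecast that C7-C8 would be further along than C7-C1 at the transition state has the numbers leaning against it: they put C7-C1 ahead, though not by enough on every measure for a firm call. On average the two forming bonds stand at 32% of their change in bond order at the transition state. The path has a single stage, and the saddle point is early.

Which partner supplies electrons on the way to this structure? In the calculation, partner B has given up 0.14 e of charge at the transition state, and partner A has taken up 0.14 e of charge at the transition state. The frontier orbitals of the separate partners stand beside this charge flow: the gap from the HOMO of partner A to the LUMO of partner B at B3LYP-D3(BJ)/def2-SVP, 5.7 eV, is larger than the gap from the HOMO of partner B to the LUMO of partner A at B3LYP-D3(BJ)/def2-SVP, 4.4 eV.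

The next question concerns energy, and for this barriers are counted from the complex of the two partners; unless something else is named they are given in electronic energy, in the gas phase, at M06-2X/def2-TZVP//B3LYP-D3(BJ)/def2-SVP. What does it cost to bend each partner into shape? The electronic distortion energy of partner A at B3LYP-D3(BJ)/def2-SVP in the gas phase, 0.8 kcal/mol, is smaller than that of partner B, 7.1 kcal/mol. Against this cost stands an electronic interaction energy of -6.6 kcal/mol between the two distorted partners at the transition state at B3LYP-D3(BJ)/def2-SVP in the gas phase.

How high is the step? The calculation gives a barrier of 9.9 kcal/mol in electronic energy above the complex of the two partners at M06-2X/def2-TZVP//B3LYP-D3(BJ)/def2-SVP in the gas phase. The blind forecast of 13.0 kcal/mol for the barrier in electronic energy above the complex of the two partners at M06-2X/def2-TZVP//B3LYP-D3(BJ)/def2-SVP in the gas phase lies 3.1 kcal/mol over the calculated value. The path closes with a -50.3 kcal/mol reaction energy in electronic energy between the minima at the two ends of the path at M06-2X/def2-TZVP//B3LYP-D3(BJ)/def2-SVP in the gas phase.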